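Start at the reactant end of the path, where no bond has started to change, and look at what lies in front of you. Written with labels on the reacting atoms, the step is `Fc1c(F)c(F)c([C:1]([CH:4]=[C:7]=[O:8])=[O:10])c(F)c1F.[CH:5]#[CH:6]>>Fc1c(F)c(F)c(-[c:1]2[cH:4][c:7](=[O:8])[cH:6][cH:5][o:10]2)c(F)c1F`. As drawn, from left to right, this step is a [4+2] cycloaddition of an alpha-oxoketene with an alkyne to a 4H-pyran-4-one.

What is the left-hand molecule? Read it from the fluorinated ring outward. A benzene ring carries five fluorine atoms, and its sixth carbon is bonded to C1. C1 is a ketone carbon, with a double bond to O10 and a single bond to C4. C4 carries one hydrogen and has a double bond to C7. C7 in turn has a double bond to O8 and bears no hydrogen and no other group. And the right-hand molecule? It is acetylene: two carbons, C5 and C6, joined by a triple bond, each bearing one hydrogen.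

Which atoms have to meet? Look along the chain O10, C1, C4, C7. It runs double bond, single bond, double bond, and its two ends are O10 and C7. Those two ends take up the acetylene carbons: O10-C5 forms, and C7-C6 forms. Two bonds form, and no atom loses a neighbour. The remaining changes are changes of order. C1-C4 rises to a double bond. O10-C1 drops to a single bond. C4-C7 drops to a single bond. C5-C6 drops to a double bond.

What do you get? Walk round the product: C1, C4, C7, C6, C5, O10, and back to C1. That is a ring of six members with one oxygen in it. C7 carries O8 outside the ring as a ketone oxygen, C1 carries the pentafluorophenyl group, and C4, C5 and C6 each carry one hydrogen.

What stands at the atoms that react? O10 is bonded to C1, the carbon that bears the pentafluorophenyl group. C7 has O8 on it and C4 next to it, and C4 bears hydrogen. C5 and C6 each bear a hydrogen and nothing else, and the labels simply name the carbon that meets O10.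

How far have O10-C5 and C7-C6 come at the saddle point, and where does that stand among steps of this class?

A bond's progress is the share made of its change in Wiberg bond order from end to end of the path; the energies, electronic, in the gas phase, at B3LYP-D3(BJ)/def2-SVP, count from the complex of the two partners. 19.0 kcal/mol is the barrier, -59.6 kcal/mol the reaction energy. At the saddle point O10-C5 measures 2.19 Å (bond order 0.19) and C7-C6 measures 2.07 Å (bond order 0.34). 24%: so far, on the mean, the two forming bonds have come at the saddle point; over 102 steps of the class, computed alike, the median is 24%, and the middle eight tenths run from 15% to 27%: this step lies inside that span. Up to a reaction energy of -58.8 kcal/mol, their median, these steps make up the more downhill half, with saddle points at a median of 21%; the other half at 26%: in this class the bonds have come less far at the saddle points of the more downhill steps; this step is of the more downhill half. Its class beside two others computed alike, in the order of their median reaction energies; each gives that median and the median of how far the bonds have come at the saddle points: this step's own class, 102 steps: -58.8 kcal/mol, 24%; 2,118 steps of the kind a Claisen-type [3,3]-sigmatropic rearrangement of an allyl vinyl or allyl aryl ether, sulfide or amine: -16.3 kcal/mol, 44%; 383 steps of the kind an azide-tetrazole ring closure: +0.9 kcal/mol, 36%. In 0 of every 100 steps of this step's class the bond that stands in O10-C5's place is further along at the saddle point than the one in C7-C6's, in 81 the other way round; in 19 the two are level or no call can be made; in this step C7-C6 is the further along. On a next step of this step's class allow for 9 points to either side of the class's median: eight of ten or more of its steps lie within that; less far the more downhill that next step is. At the more reliable ωB97M-V/def2-TZVP the median reaction energy for the azide-tetrazole ring closure would be about -5 kcal/mol in place of +0.9 kcal/mol, so over half of the steps counted for it are downhill, not uphill.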